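`C/[N:5]=[CH:2]/[CH:3]=[C:4](/C1CCCC1)[CH3:8]`

One methyl group sits on the imine nitrogen N5 and another, C8, sits on C4 beside a cyclopentyl ring, in the reaction as drawn: `C/[N:5]=[CH:2]/[CH:3]=[C:4](/C1CCCC1)[CH3:8]>>C[NH:5]/[CH:2]=[CH:3]\[C:4](C1CCCC1)=[CH2:8]`. The step drawn here, read from left to right, is a [1,5] sigmatropic shift of hydrogen from a methyl group, cis to the imine carbon and facing the lone pair of nitrogen, to the nitrogen of a 1-azadiene, giving a dienamine. In the reactant, N5 is doubly bonded to C2 and C3 is doubly bonded to C4, and C2 and C3 each bear one hydrogen. The cyclopentyl ring is joined to C4 through one ring carbon, and C8 carries three hydrogens, among them H8. H8-C8 breaks and H8-N5 forms. Along the chain between these two atoms, C2-N5 drops to a single bond, C3-C2 rises to a double bond, C4-C3 drops to a single bond and C8-C4 rises to a double bond. New in the product `[CH2:8]=[C:4](/[CH:3]=[CH:2]\[NH:5]C)C1CCCC1` are the H8-N5 bond, which gives N5 a hydrogen beside its methyl group, and the methylene end at C8. Gas phase, electronic energies, barriers from the reactant at its lowest located minimum; the geometries come from B3LYP-D3(BJ)/def2-SVP. At B3LYP-D3(BJ)/def2-SVP this step's barrier is 25.6 kcal/mol, at ωB97M-V/def2-TZVP 29.4 kcal/mol: a move by +3.8 kcal/mol. In its class 193 steps are computed alike, median move +4.1 kcal/mol; eight of ten moves range from +3.4 kcal/mol to +4.7 kcal/mol: this step lies inside that span. The class's median added to the barrier at B3LYP-D3(BJ)/def2-SVP estimates the barrier at ωB97M-V/def2-TZVP for a next step computed alike, 0.7 kcal/mol being the allowance: in eight of ten cases or more a counted step stayed within the allowance. With nothing added this step's barriers at B3LYP-D3(BJ)/def2-SVP and at ωB97M-V/def2-TZVP lie 3.8 kcal/mol apart; after the median is added the sum, 29.7 kcal/mol, stands 0.3 kcal/mol away, within the allowance. This step belongs to the 193 steps counted.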